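What could the forecaster see, and what not? It saw the two drawn structures, the list of changing bonds, the level and the medium; it saw no number of the calculation. The reactant `C[c:9]1[n:6][n:3][cH:1][o:8]1` is a ring of five atoms with a methyl group on C9. The product `C[C-:9]=[N+:6]=[N:3][CH:1]=[O:8]` is an open chain with formal charges on C9 and N6. Between the two pictures C9-O8 breaks. That is all the drawings say.

What has to be known for a barrier? The forecaster reasoned that the ring is a stabilised heterocycle and that the open chain is a charge-separated species of high energy. It expected the methyl group on C9 to help the open form very little. The opening should therefore cost a great deal of energy, the forecaster concluded. For the other direction, the forecaster pictured the oxygen of the formyl group attacking the carbon of the dipole with ease, so that the closure should need only a small climb. The forecaster inferred that the barrier of the opening would sit just over the energy of the open form. The forecaster argued that a saddle point of this kind should look like the open chain. For the breaking bond, the forecaster thought of related closures onto a carbonyl oxygen and chose a separation inside the range it assumed for them.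

The RGD1 data set reports no path followed from this saddle point at a DFT level; it assigned the saddle point to this reaction with a trained classifier. The saddle point and the energies are the set's: electronic energies at B3LYP-D3/TZVP in the gas phase, each side as the set optimised it. Ours, at B3LYP-D3(BJ)/def2-SVP on the set's geometries, are the bond orders (Wiberg, IAO basis) and the IAO charges.

How wide is the gap between carbon and oxygen at the saddle point? The optimised structure has C9-O8 measuring 2.35 Å at the transition state. On that distance, the forecast of 2.25 Å for C9-O8 is 0.10 Å shorter than the calculated value and counts as a hit.

What remains of the bond there? The bond-order analysis assigns a bond order of 0.21 for C9-O8, and C9-O8 has made 86% of its change in bond order. What of the other bonds of the five-atom ring of reacting atoms? The same analysis finds a bond order of 2.31 for C9-N6, a bond order of 1.29 for C1-N3 and a bond order of 1.64 for C1-O8. The blind forecast that the transition state would be late holds: this is a late transition state.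

How much energy separates the two sides? The calculation gives a reaction energy that comes to 29.3 kcal/mol. How high is the way back? The closure meets a reverse barrier above the product that comes to 6.9 kcal/mol. And the opening itself? Computed for it is a barrier above the reactant that comes to 36.2 kcal/mol. As to this height: the blind forecast of 52.0 kcal/mol for the barrier lies 15.8 kcal/mol over the calculated value.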